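The forecaster thought at once of a cycloaddition between a chlorinated diene and a fluorinated quinone. I go through that reasoning before I let any number in.

The structures come next. Partner A is `[CH2:7]=[CH:8]/[CH:3]=[CH:2]\Cl`, which bears C2, C3, C7 and C8, and partner B is `O=C1C=CC(=O)[C:5](F)=[CH:4]1`, which bears C4 and C5. C2 carries the chlorine. C7 is the methylene end. C5 carries the fluorine and sits beside a carbonyl carbon. C4 carries a hydrogen. Two new bonds are needed, C7-C4 and C2-C5, and they close a six-membered carbocycle onto the quinone ring. In the drawn product C5 has four non-hydrogen neighbours.

Now the forecaster's line of thought. The forecaster reasoned that the two carbonyl groups would pull down the empty orbital of the quinone's double bond. It reasoned that the chlorine would make the diene a somewhat poorer partner than the parent diene. The forecaster thought that the fluorine would polarise the double bond further and get in the way at C5. The bond to C5 should therefore be the longer of the two at the saddle point, in the forecaster's view. The forecaster argued that C7 is the unsubstituted end and that C4 is the more open carbon, so C7-C4 should be the shorter one. For the barrier, the forecaster assumed a moderate electronic climb. It reasoned that bringing two free molecules into one would add a free-energy penalty on top of that climb. The forecaster pictured forming bonds that would still be long and a quinone double bond that would be only partly bent out of shape. From this the forecaster concluded that the transition state would be early.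

That is the forecast. Now I take the calculation, one item at a time.

I start with geometry. The reacting atoms form a ring of six atoms at the saddle point, in the exo arrangement, and the path runs in one stage. The methylene end comes up for inspection. The optimised saddle point has C7-C4 measuring 2.21 Å at the transition state. On this distance, the forecast of 2.15 Å for C7-C4 was 0.06 Å too short, which counts as a hit. I move to the halogen-bearing ends. Here the structure shows C2-C5 measuring 2.29 Å. The forecast of 2.45 Å for C2-C5 was 0.16 Å too long. Set side by side, C7-C4 at the transition state, 2.21 Å, is shorter than C2-C5, 2.29 Å.

Next question: how far has the bonding come? I need a convention for that, and bond orders are Wiberg bond orders in the IAO basis and charges are IAO charges, at B3LYP-D3(BJ)/def2-SVP. For the methylene end, C7-C4 stands at 38% of its change in bond order at the transition state. For the other pair, C2-C5 stands at 32% of its change in bond order. I also want one figure for both, and on average the two forming bonds stand at 35% of their change in bond order. Regarding the position of the saddle point along the path, the blind forecast that the transition state would be early holds: the transition state is early.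

Now energy. What does it cost to bring the two molecules into shape? A word on conventions comes before that: what follows is free energy (harmonic, 1 M) at ωB97M-V/def2-TZVP on geometries from B3LYP-D3(BJ)/def2-SVP in the gas phase wherever nothing else is named, with each barrier counted from the separated molecules. I split the electronic climb into its parts, and the 25.6 kcal/mol of electronic energy to distort partner A, the 12.8 kcal/mol of electronic energy to distort partner B and the electronic interaction energy of -22.6 kcal/mol between them add up to the barrier of 15.8 kcal/mol in electronic energy above the separated molecules at B3LYP-D3(BJ)/def2-SVP in the gas phase. Between the two partners, the electronic distortion energy of partner A at B3LYP-D3(BJ)/def2-SVP in the gas phase, 25.6 kcal/mol, is larger than that of partner B, 12.8 kcal/mol.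

How do the frontier orbitals pair up? In the calculation, the gap from the HOMO of partner B to the LUMO of partner A at B3LYP-D3(BJ)/def2-SVP, 6.5 eV, is larger than the gap from the HOMO of partner A to the LUMO of partner B at B3LYP-D3(BJ)/def2-SVP, 2.6 eV.

What lies at the far side? The ring closure ends with a reaction energy in free energy (harmonic, 1 M) between the separate, relaxed molecules of the two sides at ωB97M-V/def2-TZVP//B3LYP-D3(BJ)/def2-SVP in the gas phase that comes to -26.1 kcal/mol.

The height itself remains. The calculation gives a barrier in free energy (harmonic, 1 M) above the separated molecules at ωB97M-V/def2-TZVP//B3LYP-D3(BJ)/def2-SVP in the gas phase that comes to 36.9 kcal/mol. Against that height, the blind forecast of 28.0 kcal/mol for the barrier in free energy (harmonic, 1 M) above the separated molecules at ωB97M-V/def2-TZVP//B3LYP-D3(BJ)/def2-SVP in the gas phase was 8.9 kcal/mol too low.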